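The forecaster thought first of where the charge would go in `[CH:4](=[CH:6]\[C:8](c1ccc(Cl)s1)=O)/c1cc(OC)ccc1OC.[S-:2]CCO>>OCC[S:2][C@H:4](/[CH:6]=[C:8](/[O-])c1sc(cc1)Cl)c1cc(OC)ccc1OC`. This is a conjugate addition of a thiolate to an unsaturated carbonyl compound. In the reactants as drawn, S2 carries the formal negative charge, C4 bears the dimethoxyphenyl ring, and C8 bears the carbonyl oxygen and the chlorothienyl ring. In the product as drawn, that oxygen carries the formal negative charge. The forecaster had the structures, the changing bonds, the method and the questions, but no number.

The charge was expected to flow through C6 and C8 onto the oxygen and give an enolate. The forecaster pictured the anion in the gas phase as lying against the substrate, held there by ion-dipole attraction. Its hydroxyl group might help as well. The forecaster reasoned that much of this stabilization would have to be given up as the charge moved, and that this loss should produce a real barrier. The forecaster argued that the dimethoxyphenyl ring would donate electron density into the alkene and that addition would remove its conjugation. That effect should raise the barrier a little. The chlorothienyl group was thought to lower the acceptor orbital and to stabilize the developing enolate, which should offset part of that rise. For the new bond, the forecaster expected a distance at the transition state well beyond that of the final bond. The forecaster reasoned that sulfur bonds would be long and that thiolate additions would form them late in distance terms.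

Both energies and geometries rest on OrbMol v2, which is a neural network potential. The potential imitates ωB97M-V with def2-TZVPD. A small network trained on similar steps at the potential's target DFT level corrected both geometries and energies. Energies are gas-phase electronic energy, measured from the two partners' complex. Energetically, the step has a reaction energy of -3.2 kcal/mol from start to end of the path. The transition state gives a barrier that comes to 1.8 kcal/mol. The blind guess of 7.0 kcal/mol for the barrier lies 5.2 kcal/mol over the calculated value. The barrier is counted from one conformer and arrangement of the partners, and a lower one may exist.

Next come the bonds. In the reactants as drawn, C4-C6 and the bond from C8 to oxygen are double bonds and C6-C8 a single bond; in the product as drawn, C4-C6 and the bond from C8 to oxygen are single bonds and C6-C8 a double bond. GFN2-xTB gave both the charges and the Wiberg bond orders. The saddle point shows a C4-S2 bond order of 0.35 in the transition state, together with a C4-C6 bond order of 1.46 and a C6-C8 bond order of 1.23. On the electronic side, the hydroxyethanethiolate has given up electron density at the transition state, and the substrate has taken up electron density at the transition state. Sulfur and carbon are bonded in the product, with C4-S2 at 1.91 Å at the product end of the path. The saddle point has C4-S2 of length 2.49 Å. The forecast of 2.40 Å for C4-S2 is 0.09 Å shorter than the calculated value. The drawing leaves out a hydrogen bond from a hydroxyl hydrogen to an oxygen, present at the end. One barrier of the step, forward or back, is near the error of the method. The saddle point lies below the separated partners.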